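When people quote the barrier of a step like this one, which number are they giving me?

Good question, and it pays to begin with the molecules themselves. The step as drawn is `COC(=O)[c:2]1o[cH:6][cH:5][cH:7]1.COC(=O)C[CH:4]=[O:1]>>COC(=O)C[C@@H:4]1[C@@H:6]2O[C@@:2](C(=O)OC)([CH:7]=[CH:5]2)[O:1]1`. In the first molecule, a five-membered ring holding one oxygen, C2 sits next to the ring oxygen and carries the ester group. C6 is the other ring carbon beside that oxygen, and it carries a hydrogen. C5 and C7 lie between them, each with a hydrogen of its own. In the second molecule, C4 carries a hydrogen, is double-bonded to O1 and is joined to a methylene group bearing another ester group.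

Now compare the two sides. C6-C4 forms and C2-O1 forms, so the two molecules become joined at two places. C4-O1 drops to a single bond. C5-C7 rises to a double bond. C6-C5 drops to a single bond, and C7-C2 drops to a single bond. At the transition state the reacting atoms form a ring of six atoms, and its shape is exo. As drawn, from left to right, this step is a hetero-Diels-Alder reaction of a diene with a heterodienophile.

So the open questions are plain. How high is the barrier? From what point is it counted? What happens to the number when the same geometries are taken to another level?

Those answers need a convention. The setting, unless another is named: electronic energy, ωB97M-V/def2-TZVP//B3LYP-D3(BJ)/def2-SVP, the gas phase, with a barrier measured from the separated molecules. In that setting the step has a barrier of 25.3 kcal/mol at ωB97M-V/def2-TZVP//B3LYP-D3(BJ)/def2-SVP in the gas phase, in electronic energy, above the separated molecules.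

Now take the other starting point, the complex that the two partners form, which is the minimum at the reactant end of the path. The same saddle point then carries a barrier of 30.8 kcal/mol at ωB97M-V/def2-TZVP//B3LYP-D3(BJ)/def2-SVP in the gas phase, in electronic energy, above the complex of the two partners. How far apart do the two zeros lie where the geometries were optimised? Counted from the complex of the two partners the barrier in electronic energy at B3LYP-D3(BJ)/def2-SVP in the gas phase is 9.6 kcal/mol higher than counted from the separated molecules. The depth of the complex is no sharp number here: in a double-zeta basis close partners borrow each other's basis functions, and that lowers both the complex and the transition state by a few kcal/mol against the separated molecules.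

Next comes the question of level. The structures stay fixed now, and only the energy evaluated on them changes. Side by side, the barrier in electronic energy above the separated molecules in the gas phase, always with the saddle point and the minima on both sides as optimised at B3LYP-D3(BJ)/def2-SVP, comes to 23.1 kcal/mol at B3LYP-D3(BJ)/def2-SVP, 19.9 kcal/mol at PBE0-D3(BJ)/def2-SVP, 24.2 kcal/mol at PBE0-D3(BJ)/def2-TZVP, 27.7 kcal/mol at ωB97X-D/6-311+G(d,p) and 25.3 kcal/mol at ωB97M-V/def2-TZVP. Each of these can be read against the geometry's own level, the first in that row. From B3LYP-D3(BJ)/def2-SVP to PBE0-D3(BJ)/def2-SVP//B3LYP-D3(BJ)/def2-SVP the barrier, counted from the separated molecules, falls by 3.2 kcal/mol; both barriers are in electronic energy in the gas phase. Next, from B3LYP-D3(BJ)/def2-SVP to PBE0-D3(BJ)/def2-TZVP//B3LYP-D3(BJ)/def2-SVP the barrier, counted from the separated molecules, rises by 1.1 kcal/mol; both barriers are in electronic energy in the gas phase. Finally, from B3LYP-D3(BJ)/def2-SVP to ωB97X-D/6-311+G(d,p)//B3LYP-D3(BJ)/def2-SVP the barrier, counted from the separated molecules, rises by 4.6 kcal/mol; both barriers are in electronic energy in the gas phase.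

Where does the step lead? The path ends with a reaction energy of 9.5 kcal/mol at ωB97M-V/def2-TZVP//B3LYP-D3(BJ)/def2-SVP in the gas phase, in electronic energy, between the minima at the two ends of the path. The same path carries a reaction energy of 17.9 kcal/mol at B3LYP-D3(BJ)/def2-SVP in the gas phase, in electronic energy, between the minima at the two ends of the path.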